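In the reaction as drawn, `CC[C:5]1=[CH:8][C:3](C)(C)[S:6][CH:1]=[CH:2]1>>CC/[C:5]([CH:8]=[C:3](C)C)=[CH:2]/[CH:1]=[S:6]`, two methyl groups sit on C3 and an ethyl group sits on C5, while C1, C2 and C8 each carry one hydrogen. As drawn, from left to right, this step is a six-electron ring opening of a 2H-thiopyran, in which the bond from sulfur to the saturated ring carbon breaks, to an open-chain thiocarbonyl compound with a cis middle double bond.

The reactant is a six-membered ring of one sulfur and five carbons, with two double bonds. Going round, the ring atoms are S6, C1, C2, C5, C8 and C3, and C3 is bonded back to S6. C2-C1 and C8-C5 are drawn double, with C5-C2 as the single bond between them. The sulfur carries no substituent.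

The product is an open chain with S6 at one end and C3 at the other, and C5 is the one branch point between them, where the ethyl group stands off the chain. S6-C3 breaks. S6-C1 rises to a double bond, which gives a thioaldehyde end. C2-C1 drops to a single bond, and C5-C2 rises to a double bond. C8-C5 drops to a single bond, and C3-C8 rises to a double bond at the far end of the chain. Three double bonds alternate with two single bonds along the chain from sulfur to C3.

The geometries come from B3LYP-D3(BJ)/def2-SVP and stay the same at both levels; each reaction energy is taken between the reactant and the product, each at its lowest located minimum; the energies are electronic, in the gas phase. At M06-2X/def2-TZVP this step's reaction energy is 16.1 kcal/mol; at ωB97M-V/def2-TZVP it is 17.7 kcal/mol, a shift of +1.6 kcal/mol. In this class, with 290 steps counted, the median shift is +1.4 kcal/mol, with eight of ten between +0.8 kcal/mol and +1.7 kcal/mol; among those counted, this step lies inside that span. On a further step of the class, add 1.4 kcal/mol to its reaction energy at M06-2X/def2-TZVP to estimate the one at ωB97M-V/def2-TZVP, with a margin of 0.6 kcal/mol, that span's farthest reach from its median; that margin is on the change of level alone. Applied to this step, the rule turns 16.1 kcal/mol into 17.5 kcal/mol (plus 1.4 kcal/mol); the value computed at ωB97M-V/def2-TZVP is 17.7 kcal/mol; 0.2 kcal/mol apart, inside the margin.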